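What sits on the reacting atoms as drawn? In `CC(C)[S:3][O:8][CH2:1][C:5]#[C:9]CC#N` the sulfur S3 carries an isopropyl group and is bonded to O8. O8 is bonded to the methylene carbon C1, and C1 is bonded to the alkyne carbon C5. The triple bond runs from C5 to C9, and C9 bears the cyanomethyl group. The other member, `CC(C)[S:3][O:8][CH2:1][C:5]#[C:9]C`, has the same chain with a methyl group on C9.

The step is drawn as `CC(C)[S:3][O:8][CH2:1][C:5]#[C:9]CC#N>>CC(C)[S@:3](=[O:8])[C:9](CC#N)=[C:5]=[CH2:1]`. C9-S3 forms and C1-O8 breaks. S3, O8, C1, C5 and C9 make up a ring of five atoms at the transition state. The one change therefore stands on C9, an atom that gains a bond. The cyano group stands on the methylene attached to C9.

What should that group do to the barrier? The forecaster reasoned that the cyano group would draw electron density out of C9 through the methylene. It reasoned that S3 would attack such a carbon a little more readily. The forecaster thought that negative character on the C5-C9 fragment would be better tolerated beside that group. The forecaster judged that the intervening methylene would blunt these effects. The forecaster expected the cyanomethyl member to have the slightly lower barrier.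

Here the level is ωB97M-V/def2-TZVP//B3LYP-D3(BJ)/def2-SVP in the gas phase, energies are told in electronic energy and a barrier is measured from the minimum at the reactant end of the path, save where something else is named. On the order of the two members, the blind forecast that the cyanomethyl member would have the lower barrier holds: the barrier in electronic energy above the minimum at the reactant end of the path at ωB97M-V/def2-TZVP//B3LYP-D3(BJ)/def2-SVP in the gas phase for the cyanomethyl member, 16.3 kcal/mol, is lower than that for the methyl member, 24.7 kcal/mol. The blind forecast of 1.2 kcal/mol for the gap by which the cyanomethyl member would lie below the other, both barriers taken in electronic energy above the minimum at the reactant end of the path at ωB97M-V/def2-TZVP//B3LYP-D3(BJ)/def2-SVP in the gas phase, came out 7.2 kcal/mol too small. What size, then, does the change in the group have on the barrier? The barrier in electronic energy above the minimum at the reactant end of the path at ωB97M-V/def2-TZVP//B3LYP-D3(BJ)/def2-SVP in the gas phase of the methyl member lies 8.4 kcal/mol above that of the cyanomethyl member. How far does this hang on the level of theory? The cyanomethyl member has a barrier of 18.3 kcal/mol in electronic energy above the minimum at the reactant end of the path at B3LYP-D3(BJ)/def2-SVP in the gas phase for the cyanomethyl member. The methyl member has a barrier of 23.0 kcal/mol in electronic energy above the minimum at the reactant end of the path at B3LYP-D3(BJ)/def2-SVP in the gas phase for the methyl member.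

What has to be known next is the state of each bond at the saddle point. Charges are IAO charges and bond orders are Wiberg bond orders in the IAO basis, at B3LYP-D3(BJ)/def2-SVP. The group stands on C9. The next bond to ask about is C9-S3. The share of its change in bond order that C9-S3 has made at the transition state of the cyanomethyl member, 73%, is larger than that at the transition state of the methyl member, 47%. And the bond at the other end of the chain, C1-O8? The share of its change in bond order that C1-O8 has made at the transition state of the methyl member, 53%, is larger than that at the transition state of the cyanomethyl member, 43%. How do the two bonds compare within one member? At the transition state of the cyanomethyl member, C1-O8 is less advanced than C9-S3. Where on the path does the saddle point stand? The transition state is central in both members. And where does the step end? The reaction energy in electronic energy between the minima at the two ends of the path at ωB97M-V/def2-TZVP//B3LYP-D3(BJ)/def2-SVP in the gas phase for the cyanomethyl member, -5.6 kcal/mol, is lower than that for the methyl member, -1.3 kcal/mol.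

That leaves the atoms themselves, beginning with the carbons. The charge on C9 at the transition state of the methyl member, -0.06 e, is more positive than that at the transition state of the cyanomethyl member, -0.13 e. At the other end of the chain, the charge on C1 at the transition state of the methyl member, -0.15 e, is more negative than that at the transition state of the cyanomethyl member, -0.11 e. What of the oxygen? The charge on O8 at the transition state of the cyanomethyl member, -0.64 e, and that at the transition state of the methyl member, -0.66 e, are about the same. And the sulfur, the atom that receives the bond to C9? The charge on S3 at the transition state of the cyanomethyl member, 0.74 e, is more positive than that at the transition state of the methyl member, 0.64 e.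

Does the barrier go along with the charge on S3 at the transition state?

In this pair the lower barrier in electronic energy above the minimum at the reactant end of the path at ωB97M-V/def2-TZVP//B3LYP-D3(BJ)/def2-SVP in the gas phase goes with the more positive charge on S3 at the transition state.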